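Two benzene rings flank the reacting atoms in `FC(F)c1cc[c:2]([O:3]/[CH:1]=[N:9]/c2ccccc2)cc1>>FC(F)c1cc[c:2]([N:9](c2ccccc2)[CH:1]=[O:3])cc1`. The step drawn here, read from left to right, is a Chapman rearrangement. The reactant is an aryl formimidate, and its reacting atoms form a chain of four: C2, O3, C1 and N9. C2 belongs to one of the two benzene rings. That ring bears a difluoromethyl group para to C2, on the opposite corner of the six-membered ring, and both ring positions next to C2 carry hydrogen. O3 links C2 to C1 through two single bonds. C1 carries one hydrogen and is joined to N9 by a double bond. N9 bears an unsubstituted phenyl group and has no bond to C2 in the reactant. One molecule stands on each side of the arrow, and the two are isomers.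

Four bonds change between these labelled atoms. The bond C2-N9 forms, and the bond C2-O3 breaks. The bond O3-C1 rises to a double bond, and C1-N9 drops to a single bond. The difluoromethyl group and the phenyl group on N9 appear with the same bonds on both sides of the arrow, and neither stands among the bonds that change. The product is a formamide. New in it are the carbonyl group at C1, which still carries its hydrogen, and a nitrogen, N9, that now bears three carbons: C1, C2 and a carbon of the phenyl group. O3 now bears C1 alone.

In this class one molecule passes through the saddle point; level, geometries and harmonic frequencies: B3LYP-D3(BJ)/def2-SVP; an ideal gas, 298.15 K, 1 atm; barriers count from the reactant at its lowest located minimum. From electronic to Gibbs free energy a barrier adds three changes: zero-point energy, thermal enthalpy, and entropy times minus the temperature. 43.7 kcal/mol in electronic energy, 41.5 kcal/mol in free energy: a correction of -2.2 kcal/mol. By itself the entropy term is -0.3 kcal/mol: on one molecule's way to the saddle point, translation and nearly all rotation stay as they were. Over 127 counted reactions of the class: a median of -1.0 kcal/mol, -1.7 kcal/mol to -0.5 kcal/mol for four in five; here it lies under that range. What to try on a further reaction of the class: take off 1.0 kcal/mol, allow a margin of 0.7 kcal/mol; at least four cases in five stayed inside that. 43.7 kcal/mol less 1.0 kcal/mol leaves 42.7 kcal/mol; computed: 41.5 kcal/mol; the gap, 1.2 kcal/mol, lies outside the margin.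

How often such an estimate holds was counted on some computed cases of the class; for further cases it may hold less often.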